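Notes to self, structures first. On the diene side, `C1CC1[C:4]([CH:8]=[CH2:1])=[CH2:9]`, a cyclopropyl group sits on C4, the inner carbon next to the methylene end C9; the other methylene end, C1, is attached to C8, which carries one hydrogen. On the partner side, `C=C[CH:3]=[O:6]`, a vinyl group sits on the aldehyde carbon C3, and C3 is double-bonded to O6. The product side is `C=C[C@@H:3]1[CH2:9][C:4](C2CC2)=[CH:8][CH2:1][O:6]1`. As drawn, from left to right, this step is a hetero-Diels-Alder reaction of a diene with a heterodienophile.

C9-C3 forms, joining a methylene end of the diene to the aldehyde carbon. C1-O6 forms, joining the other methylene end to the aldehyde oxygen. C3-O6 drops to a single bond. C9-C4 drops to a single bond, and C8-C1 drops to a single bond. C4-C8 rises to a double bond, the one carbon-carbon double bond in the new ring. That ring has six atoms, in the order O6, C3, C9, C4, C8, C1, with oxygen as its one heteroatom. On the product side, C3 carries the vinyl group, one hydrogen, O6 and C9, and it is drawn as a stereocentre of one defined configuration.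

All energies are electronic energies in the gas phase; reaction energies are differences between the separate, relaxed molecules of the two sides; only the level of the energy changes: the geometries are those of B3LYP-D3(BJ)/def2-SVP. This step's reaction energy is -23.4 kcal/mol at B3LYP-D3(BJ)/def2-SVP and -17.1 kcal/mol at B3LYP-D3(BJ)/def2-TZVP; the shift is +6.3 kcal/mol. Among the 648 steps counted for this class, the shift has its median at +6.6 kcal/mol; +4.2 kcal/mol to +7.8 kcal/mol holds eight of ten; this step is among those counted and lies inside that span. For a further step in this class, the estimate of the reaction energy at B3LYP-D3(BJ)/def2-TZVP is the value at B3LYP-D3(BJ)/def2-SVP plus 6.6 kcal/mol, give or take 2.4 kcal/mol, as far as that span reaches from the median; the margin tells how well the one level can stand in for the other in this class, not how accurate either is. This step by the rule: -23.4 kcal/mol plus 6.6 kcal/mol comes to -16.8 kcal/mol, where B3LYP-D3(BJ)/def2-TZVP gives -17.1 kcal/mol; 0.3 kcal/mol apart, inside the margin. On the same geometries the more reliable ωB97M-V/def2-TZVP gives this step a reaction energy of -24.9 kcal/mol.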